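In this case the forecaster had the structures, the bonds that change and the conditions of the calculation before it, and it saw no number of the calculation. The step as drawn is the following.

`Cc1c(c(nn1-c1nnc(C2CC2)cc1)OCC)O[c:3]1c(C(F)(F)F)cc[cH:4][cH:5]1.[CH3:9]>>O(CC)c1c(O[C:3]2[C@@H:5]([CH:4]C=CC=2C(F)(F)F)[CH3:9])c(n(n1)-c1ccc(C2CC2)nn1)C`

The methyl radical supplies C9, and C5-C9 forms at a ring carbon of the substrate that bears hydrogen. C5 has two ring neighbours, C3 and C4, and C3 bears the oxygen that links the ring to the pyrazole.

The drawing shows an addition of a small carbon radical to a carbon of a six-membered aromatic ring.

The forecaster reasoned that the main cost should be a partial loss of aromatic character. It expected early formation of a strong sigma bond to offset that cost. The forecaster expected the addition to be clearly exothermic, so the transition state should be early and the forming bond long. The substituents were thought to change this only a little. The forecaster reasoned that the oxygen on C3 should give mild stabilization to the developing radical. It expected the trifluoromethyl group to make the ring slightly more receptive to the mildly nucleophilic methyl radical. The forecaster reasoned that attraction between the radical and this large molecule should lower the electronic energy of the transition state. It reasoned that an electronic barrier should lie somewhat below an enthalpic one for methyl addition to a simple aromatic ring, because it carries no zero-point or thermal correction. It expected the distance between C5 and C9 to be typical of an early carbon radical addition to an aromatic ring.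

The discussion now turns to the calculation. Values are gas-phase electronic energy, counted from the separated molecules. The source of both energies and geometries is OrbMol v2, which is a neural network potential.

This step carries a -17.0 kcal/mol reaction energy between the separated, relaxed molecules of the two sides. For the height of the step, the calculation shows a 7.9 kcal/mol barrier. The blind forecast of 7.0 kcal/mol for the barrier lay 0.9 kcal/mol too low. A single starting conformer underlies the barrier.

The geometry offers a second test. Around C5 the ring shows C5-C4 measuring 1.39 Å at the reactant end of the path and C3-C5 measuring 1.39 Å at the reactant end. The same two ring bonds appear with C5-C4 at 1.50 Å in the path's last minimum and C3-C5 measuring 1.50 Å at the product end, alongside C5-C9 measuring 1.54 Å in the path's last minimum. Between these two pictures stands the saddle point, with a C5-C4 separation of 1.41 Å in the transition structure and C3-C5 measuring 1.41 Å in the transition structure. For the methyl carbon, the optimised structure shows a C5-C9 separation of 2.18 Å at the saddle. The forecast of 2.30 Å for C5-C9 proved 0.12 Å too long. The potential approximates ωB97M-V/def2-TZVPD. To match DFT on steps of this kind, the energy of the separated reactants was raised by four tenths of a kcal/mol.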